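`C[N:1]([SiH3:3])[C:5](c1ccc([N+](=O)[O-])cc1)=[O:4]>>C/[N:1]=[C:5](\c1ccc([N+](=O)[O-])cc1)[O:4][SiH3:3]`

`C[N:1]([SiH3:3])[CH:5]=[O:4]>>C/[N:1]=[CH:5]/[O:4][SiH3:3]`

As drawn, from left to right, either reaction is a 1,3-shift of a silyl group from nitrogen to oxygen.

Same in the 4-nitrophenyl member and the hydrogen member: N1 carries a methyl group and a silyl group, and it is bonded to the carbonyl carbon C5, whose double bond goes to O4. Each reactant is an amide with silicon on its nitrogen. The bond changes are also shared. Si3-O4 forms and Si3-N1 breaks, which moves the silyl group from nitrogen to the carbonyl oxygen. N1-C5 rises to a double bond, and C5-O4 drops to a single bond. The methyl group stays on N1.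

The one changed group sits on C5. In the 4-nitrophenyl member, C5 carries a benzene ring through one ring carbon, with a nitro group at the para position of that ring; this reactant is a benzamide. In the hydrogen member, C5 carries a hydrogen atom; this reactant is a formamide. The bonds from C5 to N1 and O4 both change order, and the varied group stands directly on that atom. No bond to that group forms or breaks. Each product is a silyl imidate: N1 keeps its methyl group, and C5 bears O4 with its silyl group.

The two barriers have the same kind of zero: the reactant at its lowest located minimum; one set of geometries, from B3LYP-D3(BJ)/def2-SVP, serves both kinds of energy, and the harmonic frequencies come from there too; every barrier below is computed at B3LYP-D3(BJ)/def2-SVP in the gas phase; a gap is called only where it is larger than 1.0 kcal/mol; a free energy here means 298.15 K and an ideal gas at 1 atm for every molecule.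

In electronic energy one finds a barrier of 12.6 kcal/mol for the 4-nitrophenyl member and of 16.5 kcal/mol for the hydrogen member: the 4-nitrophenyl member has the lower barrier, by 3.9 kcal/mol.

In free energy the barrier is 12.6 kcal/mol for the 4-nitrophenyl member and 16.6 kcal/mol for the hydrogen member: the two lie 4.0 kcal/mol apart, and the 4-nitrophenyl member has the lower barrier.

From electronic energy to free energy the 4-nitrophenyl member's barrier moves by 0.0 kcal/mol and the hydrogen member's by +0.1 kcal/mol; the gap, the hydrogen member's barrier less the 4-nitrophenyl member's, goes from +3.9 kcal/mol to +4.0 kcal/mol: a move of 0.1 kcal/mol.

Across 236 counted pairs of 163 reactions in this class, the same change of the kind of energy moves a barrier by 0.6 kcal/mol in the median and a pair's gap by 0.5 kcal/mol, sizes without sign; eight of ten gaps move by 1.2 kcal/mol or less; the order that is called in electronic energy, in 158 pairs, stands in free energy in 127, is turned round in 2 and is too close to call in 29; this pair is among those counted.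

If a further pair of this class is in question, the gap in free energy is usually found within 1.2 kcal/mol of the gap in electronic energy; the barriers themselves move somewhat further: 0.6 kcal/mol in the median against 0.5 kcal/mol, less than twice as far; these numbers leave aside how near the harmonic treatment comes to the truth.

This pair's gap moves by 0.1 kcal/mol, within the allowance of 1.2 kcal/mol; the order of the two holds, with the 4-nitrophenyl member the lower in electronic energy as in free energy.

How often such an estimate holds was counted on some computed cases of the class; for further cases it may hold less often.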